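How far along its path does the saddle point of the step `Fc1c(F)c(F)c([C@H:11]2[CH:5]=[CH:6][CH2:3][CH:4]=[CH:8]2)c(F)c1F>>Fc1c(F)c(F)c(-[c:11]2[cH:5][cH:6][cH:3][cH:4][cH:8]2)c(F)c1F.[H][H]` lie, and where does that stand among steps of the same class?

The bonds to be made and broken are three: H11-H3 forms, H11-C11 breaks and C3-H3 breaks. As drawn, from left to right, this step is a loss of dihydrogen from a cyclohexa-1,4-diene to an arene.

The reactant, `Fc1c(F)c(F)c([CH:11]2[CH:5]=[CH:6][CH2:3][CH:4]=[CH:8]2)c(F)c1F`, holds two rings of six atoms, linked by a single carbon-carbon bond. One is the diene ring, the other an arene ring with five fluorine atoms. In the diene ring, C11 and C3 are the two saturated carbons, and the double bonds are C5-C6 and C4-C8. C5 and C8 are joined to C11, while C6 and C4 are joined to C3. The way from C11 to C3 therefore runs through two atoms on either side of the ring: C5 and C6 on one side, C8 and C4 on the other.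

The reacting atoms differ in what they carry. C11 bears H11 and the fluorinated aryl ring. C3 bears H3 and a second hydrogen, and no other group. C5, C6, C4 and C8 bear one hydrogen each. Fluorine stands on the two aryl carbons next to the one joined to C11, and on the three beyond them; none stands on a reacting atom.

On the product side stand the two-ring arene `Fc1c(F)c(F)c(-[c:11]2[cH:5][cH:6][cH:3][cH:4][cH:8]2)c(F)c1F` and dihydrogen, `[H][H]`. H11 and H3 leave the diene ring and end up bonded to each other. C3 keeps its second hydrogen, and C11 keeps the fluorinated aryl ring, now as a substituent on an arene carbon. No carbon-carbon bond forms or breaks. The ring bonds change in character instead: C11-C5, C11-C8, C6-C3 and C3-C4, drawn single in the reactant, gain double-bond character, while C5-C6 and C4-C8, drawn double, give up part of theirs. All six are ring bonds of the new arene.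

Counted from the minimum at the reactant end of the path, the energies are electronic, at B3LYP-D3(BJ)/def2-SVP in the gas phase; how far a bond has come is measured by the share made of its change in Wiberg bond order from end to end of the path. The barrier comes to 46.3 kcal/mol, the reaction energy to -5.2 kcal/mol. The saddle point has H11-H3 at 1.04 Å (bond order 0.41), H11-C11 at 1.50 Å (bond order 0.46) and C3-H3 at 1.47 Å (bond order 0.48). 47%: so far, on the mean, the three forming and breaking bonds have come at the saddle point; over 45 steps of the class, computed alike, the median is 47%, and the middle eight tenths run from 46% to 48%: this step lies at that median. Up to a reaction energy of -3.4 kcal/mol, their median, these steps make up the more downhill half, with saddle points at a median of 46%; the other half at 48%: in this class the bonds have come less far at the saddle points of the more downhill steps; this step is of the more downhill half. Three classes, computed alike and ordered by their median reaction energies, each with that median and, behind it, the median of how far the bonds have come at its saddle points: an epoxidation of an alkene by a peracid (the Prilezhaev reaction), 120 steps: -52.6 kcal/mol, 28%; a retro-Diels-Alder loss of an alkene from a bicyclooctadiene to an arene, 43 steps: -10.3 kcal/mol, 50%; this step's class, 45 steps: -3.4 kcal/mol, 47%.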